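The trifluoromethyl member: `[CH2:3]=[S+:8][O-:1].FC(F)(F)[C:2]#[CH:6]>>FC(F)(F)[C:2]1=[CH:6][O:1][S:8][CH2:3]1`. The 3,5-difluorophenyl member: `[CH2:3]=[S+:8][O-:1].Fc1cc(F)cc([C:2]#[CH:6])c1>>Fc1cc(F)cc([C:2]2=[CH:6][O:1][S:8][CH2:3]2)c1`. The two reactions drawn here belong to one class: read from left to right, each is a 1,3-dipolar cycloaddition of a sulfine (a thiocarbonyl oxide) to an alkyne.

Both members start from the same sulfine, in which the central sulfur S8 carries a formal positive charge, is double-bonded to the methylene carbon C3 and is single-bonded to O1, which carries a formal negative charge. Its partner in both members is a terminal alkyne with a triple bond C2-C6, where C6 bears a hydrogen atom. Two bonds form, C3-C2 and O1-C6, and no drawn connection between atoms breaks. C3-S8 drops to a single bond, C2-C6 is drawn as a double bond in the product, and the formal charges on S8 and O1 disappear. The one group that is changed sits on C2, an atom that receives a new bond: in the trifluoromethyl member it is a carbon bearing three fluorine atoms, in the 3,5-difluorophenyl member a benzene ring joined through one ring carbon, with fluorine atoms at both positions meta to that link. Each product is a neutral five-membered ring running C2, C6, O1, S8, C3 and back to C2, with the changed group on C2 and a hydrogen atom on C6.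

Two barriers that lie 1.0 kcal/mol or less apart count as too close to call; no structure is optimised anew in the solvent model: the geometries are the gas-phase ones; the two barriers have one kind of zero: the separated molecules; every barrier below is an electronic energy at B3LYP-D3(BJ)/def2-SVP. The trifluoromethyl member's barrier stands at 7.9 kcal/mol and the 3,5-difluorophenyl member's at 12.9 kcal/mol in the gas phase: the two lie 5.0 kcal/mol apart, and the trifluoromethyl member has the lower barrier. For the trifluoromethyl member the barrier in a conductor-like polarizable continuum model of toluene is 9.4 kcal/mol, for the 3,5-difluorophenyl member it is 14.5 kcal/mol; between the two lies a gap of 5.1 kcal/mol, the trifluoromethyl member being the lower. The barriers move by +1.5 kcal/mol for the trifluoromethyl member and by +1.6 kcal/mol for the 3,5-difluorophenyl member between the gas phase and the conductor-like model of toluene; the gap, the 3,5-difluorophenyl member's barrier less the trifluoromethyl member's, goes from +5.0 kcal/mol to +5.1 kcal/mol: a move of 0.1 kcal/mol. Taking the counted pairs of the class together, 562 pairs of 457 reactions, 1.6 kcal/mol is the median size of a barrier's move and 0.2 kcal/mol that of a gap's; eight of ten gaps move by 0.5 kcal/mol or less; 276 of the pairs have a gap that is called in the gas phase: in the conductor-like model of toluene the order is kept in 243 of these, turned round in none and too close to call in 33; this pair is among those counted. As for a further pair of this class, carry the gap over from the gas phase to the conductor-like model of toluene unchanged and allow 0.5 kcal/mol, which covers eight cases of ten; the barriers themselves move at least twice as far: 1.6 kcal/mol in the median against 0.2 kcal/mol; these numbers leave aside how near the continuum model comes to the truth. With 0.1 kcal/mol, the move of this pair's gap lies within the 0.5 kcal/mol that eight of ten keep; the pair's order holds: the trifluoromethyl member has the lower barrier in the gas phase and in the conductor-like model of toluene.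

How often such an estimate holds was counted on some computed cases of the class; for further cases it may hold less often.

Oxidised sulfur needs a larger basis than def2-SVP. Outside that comparison, on the same geometries, the more reliable ωB97M-V/def2-TZVP gives gas-phase barriers of 17.8 kcal/mol for the trifluoromethyl member and 23.1 kcal/mol for the 3,5-difluorophenyl member.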